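A: Start from the drawing, `CC(C)[C:1]([O:9][CH2:5][CH:6]=[CH2:3])=[CH2:2]>>CC(C)[C:1](=[O:9])[CH2:2][CH2:3][CH:6]=[CH2:5]`. An isopropyl group sits on C1, the carbon that also carries O9 and the methylene end C2. The allyl part runs from O9 through C5 and C6 to the unsubstituted end C3.

B: Which bonds must change?

A: C2-C3 forms and O9-C5 breaks. C1-O9 rises to a double bond, and C2-C1 drops to a single bond. C5-C6 rises to a double bond, and C6-C3 drops to a single bond. The reacting atoms form a ring of six atoms at the transition state, a boat.

B: What would one say without a calculation?

A: The forecaster reasoned that the new carbonyl group outweighs what is given up, so the step should release energy. It thought that the isopropyl group on the carbonyl carbon would add somewhat to that release. For the barrier, the forecaster reasoned that the alkyl group should trim the chair value slightly. It expected the boat shape to cost several units on top of that.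

B: Then fix the convention.

A: Throughout, the level is ωB97M-V/def2-TZVP//B3LYP-D3(BJ)/def2-SVP in the gas phase and the energies are given in electronic energy, unless something else is named; a barrier is counted from the reactant at its lowest located minimum. The saddle point stands at a 36.9 kcal/mol barrier in electronic energy above the reactant at its lowest located minimum at ωB97M-V/def2-TZVP//B3LYP-D3(BJ)/def2-SVP in the gas phase.

B: And the estimate?

A: The blind forecast of 35.0 kcal/mol for the barrier in electronic energy above the reactant at its lowest located minimum at ωB97M-V/def2-TZVP//B3LYP-D3(BJ)/def2-SVP in the gas phase was 1.9 kcal/mol too low, which counts as a hit. On the energy of the whole step: the blind forecast of -20.0 kcal/mol for the reaction energy in electronic energy between the separate, relaxed molecules of the two sides at ωB97M-V/def2-TZVP//B3LYP-D3(BJ)/def2-SVP in the gas phase was 0.4 kcal/mol too high, which counts as a hit.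

B: Is the zero the only possible one?

A: Following the path back from the saddle point ends in another minimum, and from there the calculation has a 36.2 kcal/mol barrier in electronic energy above the minimum at the reactant end of the path at ωB97M-V/def2-TZVP//B3LYP-D3(BJ)/def2-SVP in the gas phase.

B: Now change the kind of energy.

A: As a start, going from electronic energy to electronic energy with zero-point energy at B3LYP-D3(BJ)/def2-SVP in the gas phase lowers the barrier, counted from the reactant at its lowest located minimum, by 1.2 kcal/mol. The enthalpy of activation is the difference in heat content between saddle point and reactant, that is, electronic energy plus zero-point and thermal terms. For this step, going from electronic energy to enthalpy at B3LYP-D3(BJ)/def2-SVP in the gas phase lowers the barrier, counted from the reactant at its lowest located minimum, by 1.7 kcal/mol.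

B: And free energy?

A: With the harmonic treatment, going from electronic energy to free energy (harmonic, 1 atm) at B3LYP-D3(BJ)/def2-SVP in the gas phase moves the barrier, counted from the reactant at its lowest located minimum, by 0.2 kcal/mol, which counts as about the same. With the low modes treated after Grimme, the result is a 36.5 kcal/mol barrier in free energy (low modes after Grimme, 1 atm) above the reactant at its lowest located minimum at ωB97M-V/def2-TZVP//B3LYP-D3(BJ)/def2-SVP in the gas phase.

B: What about the other standard state?

A: There the harmonic treatment yields a 36.7 kcal/mol barrier in free energy (harmonic, 1 M) above the reactant at its lowest located minimum at ωB97M-V/def2-TZVP//B3LYP-D3(BJ)/def2-SVP in the gas phase.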